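On seeing the two structures, the forecaster pictured the four-carbon chain of the bromodiene adding across the ring double bond of the enone in a single event. We have `[CH2:2]=[CH:7]/[CH:6]=[CH:9]/Br` and `C[C:8]1=[CH:4]CCC1=O` on the board, and what comes out is `C[C@:8]12C(=O)CC[C@H:4]1[CH2:2][CH:7]=[CH:6][C@H:9]2Br`. Let us fix the names: partner A is `[CH2:2]=[CH:7]/[CH:6]=[CH:9]/Br`, which bears C2, C6, C7 and C9, and partner B is `C[C:8]1=[CH:4]CCC1=O`, which bears C4 and C8. From the drawing alone we can read the changes. C2-C4 forms and C9-C8 forms. C2-C7 drops to a single bond, as do C6-C9 and C4-C8. C7-C6 rises to a double bond. C2 is the methylene end of the chain and C9 bears the bromine. C4 bears one hydrogen, and C8 bears the methyl group and is joined to the carbonyl carbon.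

Now the reasoning from the structures. The forecaster reasoned that C2 and C4 carry no substituents and that C4 is made electron-poor by conjugation with the carbonyl group. It reasoned that this pair should be the natural site of early bonding, so that the C2-C4 distance should be the shorter of the two. The forecaster argued that C9 with its bromine and C8 with its methyl group would be kept further apart by their substituents and by a poorer orbital match. C9-C8 was therefore expected to be the longer contact at the transition state. For the barrier, the forecaster thought that the methyl group would slow addition at C8 and that the bromine would add resistance in the endo arrangement. As to position, the forecaster judged that one bond would be far along and the other hardly started, with the diene only partly distorted. It concluded that the transition state should be central between reactants and product.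

We turn to the computed saddle point, endo, where the reacting atoms form a ring of six atoms. It carries a single imaginary frequency of 506i cm-1, and of the stretching of the two forming bonds in the imaginary mode, C2-C4 makes up 85%. The optimised geometry has C2-C4 measuring 2.02 Å at the transition state. For this contact, the forecast of 2.20 Å for C2-C4 is 0.18 Å longer than the calculated value. At the substituted ends we find C9-C8 measuring 2.57 Å. The forecast of 2.55 Å for C9-C8 is 0.02 Å shorter than the calculated value and counts as a hit.

Next we want to know how much bonding these distances carry. A word on definitions: the charges are IAO charges and the bond orders are of Wiberg's kind, in the IAO basis, at B3LYP-D3(BJ)/def2-SVP. Between the unsubstituted carbons, C2-C4 stands at 49% of its change in bond order at the transition state, and at the other end C9-C8 stands at 22% of its change in bond order. Across both, on average the two forming bonds stand at 35% of their change in bond order. On where the saddle point sits along the path: the blind forecast that the transition state would be central does not hold: the transition state is early.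

What remains is the height of the climb. Our convention: energies are given in enthalpy at ωB97M-V/def2-TZVP//B3LYP-D3(BJ)/def2-SVP in the gas phase, unless something else is named, and a barrier is counted from the separated molecules. Taking the saddle point apart, we see 19.5 kcal/mol of electronic energy to distort partner A into its transition-state shape at B3LYP-D3(BJ)/def2-SVP in the gas phase. The other fragment needs 13.3 kcal/mol of electronic energy to distort partner B into its transition-state shape at B3LYP-D3(BJ)/def2-SVP in the gas phase. Against these stands an electronic interaction energy of -19.3 kcal/mol between the two distorted partners at the transition state at B3LYP-D3(BJ)/def2-SVP in the gas phase. The functional matters for the height, and the geometry level itself yields a 14.3 kcal/mol barrier in enthalpy above the separated molecules at B3LYP-D3(BJ)/def2-SVP in the gas phase. In the calculation we quote by default there is a 22.0 kcal/mol barrier in enthalpy above the separated molecules at ωB97M-V/def2-TZVP//B3LYP-D3(BJ)/def2-SVP in the gas phase. Set against that number, the blind forecast of 23.5 kcal/mol for the barrier in enthalpy above the separated molecules at ωB97M-V/def2-TZVP//B3LYP-D3(BJ)/def2-SVP in the gas phase lies 1.5 kcal/mol over the calculated value and counts as a hit.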